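The forecaster had the two drawn structures in front of it and the list of bonds that change, and it had no number from the calculation: no energy, no distance, no bond order. The step it faced is this: `C(/C=C/[C:6]([O:4][CH2:1][CH:2]=[CH2:7])=[CH:5]\C)(C/C=C(/CCC=O)C)(C)C>>O=CCC/C(C)=C/CC(C)(/C=C/[C:6](=[O:4])[C@H:5](C)[CH2:7][CH:2]=[CH2:1])C`.

Read left to right, the step is the Claisen rearrangement of an allyl enol ether.

In the reactant, O4 joins C6 to the allyl group, whose three carbons run C1, C2, C7, with C7 at the open end. C6 is double-bonded to C5, and C5 carries a methyl group. C6 also bears an alkenyl chain, which runs on to a gem-dimethyl carbon, a trisubstituted alkene and an aldehyde. In the product, C7-C5 forms and C1-O4 breaks. O4-C6 rises to a double bond, C6-C5 becomes single, C2-C1 becomes a double bond and C7-C2 falls to a single bond.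

From these structures the forecaster reasoned toward a barrier. It reasoned from the barrier of the unsubstituted parent. It expected the alkenyl group on C6 to conjugate with the developing carbonyl and to bring that barrier down. It thought the alkyl substitution should lower the barrier further. For the bond lengths, the forecaster pictured a transition state that would be asynchronous. It reasoned that cleavage of C1-O4 would be further along than formation of C7-C5. The forecaster assumed that the alkenyl group on C6 should push the saddle point slightly toward more bond breaking. The methyl group on C5 would add a small cost at the forming bond, and that should keep C7-C5 fairly long.

Now the calculation. The neural network potential OrbMol v2 produced the structures and energies. Numbers mean gas-phase electronic energy, counted from the minimum at the start of the path.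

The step as a whole comes with a -21.0 kcal/mol reaction energy between the minima at either end. For the height of the step, the computation finds a barrier of 26.7 kcal/mol. The blind forecast of 26.0 kcal/mol for the barrier proved 0.7 kcal/mol too low. The barrier comes from a single initial conformer.

Next come the bonds. GFN2-xTB yielded the bond orders, of Wiberg's kind. Around C6, the transition state shows an O4-C6 bond order of 1.32 in the transition state and a C6-C5 bond order of 1.40. On the allyl side, it has a C2-C1 bond order of 1.35 and a C7-C2 bond order of 1.52. At the two remaining bonds, the structure has a C7-C5 bond order of 0.37 and a C1-O4 bond order of 0.50.

On the carbon-carbon side, the product has C7-C5 of length 1.54 Å in the path's last minimum. The saddle point has C7-C5 at 2.15 Å in the transition structure. The forecast of 2.30 Å for C7-C5 came out 0.15 Å too long. On the oxygen side, the reactant has C1-O4 at 1.43 Å at the start of the path. The computed saddle point has C1-O4 measuring 1.83 Å in the transition state, and the forecast of 1.98 Å for C1-O4 was 0.15 Å too long. The potential aims to copy ωB97M-V/def2-TZVPD. To agree with DFT on steps of this kind, the energy of the saddle point was lowered by three tenths of a kcal/mol.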